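`C/[N:3]=[N+:7](/C)[O-:9].CO[CH:4]=[CH2:8]`

What happens to this ring closure when the methyl group on N3 becomes a trifluoromethyl group? The methyl member runs `C/[N:3]=[N+:7](/C)[O-:9].CO[CH:4]=[CH2:8]>>CO[C@H:4]1[O:9][N:7](C)[N:3](C)[CH2:8]1`. The trifluoromethyl member takes `C/[N+]([O-])=N/C(F)(F)F` in place of `C/N=[N+](/C)[O-]`, with the same partner `C=COC`.

Reading the structures: N3 is double-bonded to N7, and N7 carries O9 and a methyl group that stays put in both members. C8 is the methylene end of the alkene, C4 the end with the methoxy group. N3-C8 and O9-C4 are the two new bonds, and N3-N7 and C8-C4 each drop to a single bond. The ring that closes holds N3, N7, O9, C4 and C8. The varied group sits directly on N3, an atom that gains a bond. Open questions for later me: how far does the barrier move, what happens at the two new bonds, and where does the step end?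

The barrier comes up now. The level is ωB97M-V/def2-TZVP//B3LYP-D3(BJ)/def2-SVP in the gas phase and the energies are given in electronic energy, unless something else is named; a barrier is counted from the separated molecules. In the calculation, from the methyl member to the trifluoromethyl member the barrier in electronic energy above the separated molecules at ωB97M-V/def2-TZVP//B3LYP-D3(BJ)/def2-SVP in the gas phase goes down by 3.5 kcal/mol, from 26.8 kcal/mol to 23.3 kcal/mol.

On to the transition states, each of them exo, with the reacting atoms in a ring of five atoms. By bond order is meant the Wiberg bond order in the IAO basis, by charge the IAO charge, at B3LYP-D3(BJ)/def2-SVP. The varied group sits on N3. The bond to ask about now is N3-C8. How long is it in each member? N3-C8 at the transition state of the trifluoromethyl member, 2.06 Å, is longer than that bond at the transition state of the methyl member, 2.01 Å. And the other new bond, at O9, which is attached to N7? O9-C4 at the transition state of the methyl member, 2.08 Å, is shorter than that bond at the transition state of the trifluoromethyl member, 2.13 Å.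

Next, the charges. What sits on N3, the atom carrying the group? The charge on N3 at the transition state of the trifluoromethyl member, -0.26 e, is more negative than that at the transition state of the methyl member, -0.20 e. And on O9? The charge on O9 at the transition state of the methyl member, -0.46 e, is more negative than that at the transition state of the trifluoromethyl member, -0.43 e. Over on the alkene carbons, the two members are about the same in the charge on C8 and the charge on C4, all at the transition state.

Where does each transition state stand along the step? The transition state of the methyl member is central, and the transition state of the trifluoromethyl member is early.

And where does the step end? The reaction energy in electronic energy between the separate, relaxed molecules of the two sides at ωB97M-V/def2-TZVP//B3LYP-D3(BJ)/def2-SVP in the gas phase for the trifluoromethyl member, -30.6 kcal/mol, is lower than that for the methyl member, -21.1 kcal/mol.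

Back to the barrier, now at the level of the geometries: the barrier in electronic energy above the separated molecules at B3LYP-D3(BJ)/def2-SVP in the gas phase for the trifluoromethyl member, 16.2 kcal/mol, is lower than that for the methyl member, 21.4 kcal/mol.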